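`CC(C)C=[C:8]=[O:1].C[C:5](F)=[C:9]=O`

Bonds to make: C5-C8 forms and C9-O1 forms, both between the two molecules, while C5-C9 drops to a single bond and C8-O1 drops to a single bond, each inside its own molecule. Neither of those two is lost; each stays on as a single bond in the ring.

Now the molecules, so I can find my way back to this. One partner is `CC(C)C=[C:8]=[O:1]`, a ketene. Its central carbon is C8, with O1 attached, and its end carbon carries one hydrogen and an isopropyl group. The other partner, `C[C:5](F)=[C:9]=O`, is a ketene too. Its central carbon is C9, which has an oxygen of its own, and its end carbon is C5, which carries a methyl group and a fluorine. So the isopropyl group stands next to C8, one carbon away, whereas the methyl group and the fluorine stand directly on C5. Neither C8 nor C9 has a carbon substituent of its own in the starting drawings. No formal charge appears anywhere.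

The product is `CC(C)/C=[C:8]1/[O:1][C:9](=O)[C@@:5]1(C)F`. It has a four-membered ring of three carbons and one oxygen. Walking round the ring: C8, O1, C9, C5, and back to C8. O1, once the oxygen of the isopropyl ketene, is now the ring oxygen. C9 is a ring carbonyl carbon that still has its own oxygen doubly bonded, and with O1 beside it this makes the ring a cyclic ester. C8 has a double bond pointing out of the ring to its old end carbon, which still carries the hydrogen and the isopropyl group. C5 keeps the methyl group and the fluorine. With C8 and C9 as its two ring neighbours, it now holds four different groups and is drawn with one defined configuration. Every atom of both molecules ends up in the product.

This reaction's class has a card, which rests on 30 reactions of our own computing; each is, as drawn, a [2+2] cycloaddition of two ketenes to a 4-alkylidene beta-lactone (the diketene type), and has a path that joins its two ends; all of them pair ketene or a monosubstituted ketene with a disubstituted ketene, come from parent structures in which the group on the end carbon of one ketene and the second group, beside methyl, on the end carbon of the other are varied, and have 11 to 14 non-hydrogen atoms in all. The level is ωB97M-V/def2-TZVP//B3LYP-D3(BJ)/def2-SVP in the gas phase, the energies are electronic, and a barrier counts from the separated molecules. On the card the middle eight tenths of the barriers run from 10.9 kcal/mol to 21.1 kcal/mol, around a median of 16.6 kcal/mol. As an estimate for a member left out, the median of the others has a mean absolute error of 3.7 kcal/mol; for 33% of the members it lies within two kcal/mol. For this reaction the estimate, the median of the other members, is 16.6 kcal/mol. The barrier from the calculation itself is 17.5 kcal/mol. Among the card's barriers this one lies inside the span that holds eight of ten. At 0.9 kcal/mol too low, the estimate's miss is smaller than the card's mean error of 3.7 kcal/mol. At the saddle point, for C5-C8 the card's middle eight tenths run from 1.65 Å to 2.11 Å, the card's estimate is 1.90 Å, the calculated length 2.03 Å; for C9-O1 the card's middle eight tenths run from 2.09 Å to 2.48 Å, the card's estimate is 2.41 Å, the calculated length 2.22 Å. By how far its bonds have changed, this is an early transition state.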